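Which bonds change in the reaction `C1CC1[NH2+:1][BH3-:7].CC(C)[N:9]=[CH2:4]>>C1CC1[NH:1][BH2:7].CC(C)[NH:9][CH3:4]`, and how high is its barrier?

A cyclopropyl group sits on N1 of the amine borane `[BH3-:7][NH2+:1]C1CC1`, beside H1 and B7; N1 bears a formal positive charge, and B7, which holds H7 and two further hydrogens, bears a formal negative charge. An isopropyl group sits on N9 of the imine `[CH2:4]=[N:9]C(C)C`, and the double bond joins N9 to C4, a methylene carbon. The step drawn here, read from left to right, is a transfer of two hydrogens from an amine borane to an imine.

The hydrogen H1 leaves N1: the N1-H1 bond breaks and the H1-N9 bond forms. The hydrogen H7 leaves boron for carbon: the B7-H7 bond breaks and the H7-C4 bond forms. In the product `[CH3:4][NH:9]C(C)C`, N9 bears the former H1, C4 is a methyl carbon bearing the former H7, and C4-N9 drops to a single bond; in `[BH2:7][NH:1]C1CC1`, N1 bears one hydrogen, B7 bears two, and neither atom carries a formal charge.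

The geometries come from B3LYP-D3(BJ)/def2-SVP; the barriers, electronic energies in the gas phase, count from the separated molecules. The barrier of this step: 12.2 kcal/mol at B3LYP/def2-SVP; 4.7 kcal/mol at B3LYP-D3(BJ)/def2-SVP; the move, -7.5 kcal/mol. Over 122 steps of the class, computed alike, that change has a median of -7.3 kcal/mol; its middle eight tenths run from -8.3 kcal/mol to -5.9 kcal/mol: this step lies inside that span. Take what B3LYP/def2-SVP gives for the barrier of a next step computed alike, add the class's median, and the result estimates the B3LYP-D3(BJ)/def2-SVP barrier within an allowance of 1.4 kcal/mol: it held in eight of ten or more of these steps. By themselves this step's two barriers differ by 7.5 kcal/mol; counting the median in, the sum is 4.9 kcal/mol, the distance 0.2 kcal/mol: within the allowance. This step is one of the 122 steps counted. With the geometries unchanged, a better level, ωB97M-V/def2-TZVP, gives this step a barrier of 13.1 kcal/mol.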